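Read as drawn, the dipole `[N-:7]=[N+:2]=[O:8]` is a chain of three atoms, N7, N2 and O8, with the formal charges on the two nitrogens. Its partner `C=CCOC(=O)[CH:9]=[CH2:3]` carries two alkene units; the reacting one, C9-C3, has the ester carbonyl on C9 and an unsubstituted methylene end at C3. In the product `C=CCOC(=O)[C@H:9]1[CH2:3][N:7]=[N:2][O:8]1` the new bonds O8-C9 and N7-C3 have formed, so a ring of five atoms is closed, with the ester group on the carbon next to the ring oxygen.

The forecaster reasoned that the linear dipole is strongly stabilised as it stands and that bending it would cost a great deal. It reasoned that the ester should ease the approach compared with a plain alkene, but it expected the climb to remain high. For the reaction energy, the forecaster argued that turning two pi bonds into two sigma bonds should release energy. It thought that the weak nitrogen-oxygen bond of the ring and the lost stabilisation of the dipole would trim that gain.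

On the convention used throughout, barriers are counted from the separated molecules; unless something else is named they are given in electronic energy, in the gas phase, at ωB97M-V/def2-TZVP//B3LYP-D3(BJ)/def2-SVP. For the saddle point with the ester carbonyl s-cis to the reacting double bond, the calculation gives a barrier in electronic energy above the separated molecules at ωB97M-V/def2-TZVP//B3LYP-D3(BJ)/def2-SVP in the gas phase that comes to 28.0 kcal/mol. On the height of the climb, the blind forecast of 30.0 kcal/mol for the barrier in electronic energy above the separated molecules at ωB97M-V/def2-TZVP//B3LYP-D3(BJ)/def2-SVP in the gas phase came out 2.0 kcal/mol too high, which counts as a hit. The blind forecast of -14.0 kcal/mol for the reaction energy in electronic energy between the separate, relaxed molecules of the two sides at ωB97M-V/def2-TZVP//B3LYP-D3(BJ)/def2-SVP in the gas phase came out 4.9 kcal/mol too low.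

The same saddle point can be quoted in other kinds of energy. As a start, going from electronic energy to electronic energy with zero-point energy at B3LYP-D3(BJ)/def2-SVP in the gas phase raises the barrier, counted from the separated molecules, by 1.1 kcal/mol. Beyond that, going from electronic energy to enthalpy at B3LYP-D3(BJ)/def2-SVP in the gas phase moves the barrier, counted from the separated molecules, by 0.3 kcal/mol, which counts as about the same. The free energy of activation is the difference in Gibbs energy between the transition state and the starting molecules, thermal and entropic terms included, at a stated standard state. In that kind of energy the optimised structures yield a barrier in free energy (harmonic, 1 atm) above the separated molecules at ωB97M-V/def2-TZVP//B3LYP-D3(BJ)/def2-SVP in the gas phase that comes to 40.3 kcal/mol. With the other treatment of the low modes one obtains a barrier in free energy (low modes after Grimme, 1 atm) above the separated molecules at ωB97M-V/def2-TZVP//B3LYP-D3(BJ)/def2-SVP in the gas phase that comes to 40.5 kcal/mol. Changing the standard state leads to a barrier in free energy (harmonic, 1 M) above the separated molecules at ωB97M-V/def2-TZVP//B3LYP-D3(BJ)/def2-SVP in the gas phase that comes to 38.4 kcal/mol.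

There remains the level of theory: with the saddle point and the minima on both sides kept as optimised at B3LYP-D3(BJ)/def2-SVP, the barrier in electronic energy above the separated molecules in the gas phase comes to 22.2 kcal/mol at B3LYP-D3(BJ)/def2-SVP, 20.1 kcal/mol at B3LYP-D3(BJ)/6-31G(d), 24.9 kcal/mol at PBE0-D3(BJ)/def2-TZVP and 28.0 kcal/mol at ωB97M-V/def2-TZVP. Against the geometry's own level, going from B3LYP-D3(BJ)/def2-SVP to B3LYP-D3(BJ)/6-31G(d)//B3LYP-D3(BJ)/def2-SVP, in electronic energy in the gas phase, lowers the barrier, counted from the separated molecules, by 2.0 kcal/mol. Likewise, going from B3LYP-D3(BJ)/def2-SVP to PBE0-D3(BJ)/def2-TZVP//B3LYP-D3(BJ)/def2-SVP, in electronic energy in the gas phase, raises the barrier, counted from the separated molecules, by 2.7 kcal/mol.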